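The two reactants are `O=[CH:2]O` and `C[C:1](O)=[C:9](C)C`, and the single product is `C[C:1](O)([C:2](=O)O)[CH:9](C)C`. In the acid, C2 carries a doubly bonded oxygen, a hydroxyl group and H2. In the second reactant, C1 bears a hydroxyl group and one methyl group, and its doubly bonded neighbour C9 bears two methyl groups. Between reactants and product two bonds form and one breaks: C1-C2 forms, C9-H2 forms, and C2-H2 breaks. The double bond C1-C9 drops to a single bond. The reacting atoms C1, C2, H2 and C9 form a ring of four atoms at the transition state.

From the structures alone the forecaster expected a costly addition. It reasoned that a nonpolar sigma bond adding to a pi bond in a four-membered ring would overlap poorly. The forecaster thought that C9 would be the nucleophilic end and that the oxygen on C1 would stabilise positive charge there. It judged that this relief should be limited, because the hydrogen on C2 was thought to be non-acidic. For the geometry, the forecaster pictured H2 bridging the two carbons and largely delivered to C9. A strongly stretched C2-H2 and a short C9-H2 contact were therefore expected. The forecaster argued that the loss of bond order in C2-H2 should slightly exceed the gain in C9-H2.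

The saddle point and the energies are the RGD1 data set's: electronic energies at B3LYP-D3/TZVP in the gas phase, each side as the set optimised it, each molecule on its own. The set assigned the saddle point to this reaction with a trained classifier and reports no path followed from it at a DFT level. Bond orders (Wiberg, IAO basis) and IAO charges are ours, at B3LYP-D3(BJ)/def2-SVP on the set's geometries.

The optimised saddle point has lengths of 1.75 Å for C9-H2 and 1.65 Å for C1-C2 and 1.20 Å for C2-H2 at the transition state. For the forming bond to hydrogen, the forecast of 1.30 Å for C9-H2 was 0.45 Å too short. The forecast of 1.55 Å for C2-H2 was 0.35 Å too long. How far has each bond come? In terms of bond order, C1-C2 stands at 79% of its change in bond order, while C2-H2 stands at 23% of its change in bond order and C9-H2 stands at 19% of its change in bond order. Of the carbon-carbon bond and the breaking bond, at the transition state, C1-C2 is further along than C2-H2. On the two bonds to H2, the blind forecast that C2-H2 would be further along than C9-H2 at the transition state does not hold: C2-H2 and C9-H2 are about equally far along at the transition state. The former double bond shows a C1-C9 bond order of 1.03 at the transition state. On average the three forming and breaking bonds stand at 40% of their change in bond order, and the transition state is central.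

How high is the climb? The calculation gives a 52.8 kcal/mol barrier above the separate reactants. Regarding this height, the blind forecast of 75.0 kcal/mol for the barrier was 22.2 kcal/mol too high. The comparison of the two sides yields a -29.3 kcal/mol reaction energy. The way back has a reverse barrier above the product that comes to 82.0 kcal/mol.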